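Note to self on this one, so I can rebuild it from the drawing alone. The step as drawn: `CC(=O)/[CH:1]=[N+:9](/C)[O-:5].c1coc([C:7]#[CH:2])c1>>CC(=O)[C@H:1]1[N:9](C)[O:5][C:7](c2ccco2)=[CH:2]1`. In the left partner, C1 carries one hydrogen and an acetyl group, and a double bond joins it to N9. N9 carries a methyl group and O5, with the formal positive charge on N9 and the formal negative charge on O5. The right partner is `[CH:2]#[C:7]c1ccco1`: a terminal triple bond between C7 and C2, with one hydrogen on C2 and a furan ring on C7, attached through the ring carbon next to the ring oxygen. The acetyl group sits directly on one reacting carbon and the furan ring directly on another, while the methyl group sits next to C1, on N9. As drawn, from left to right, this step is a 1,3-dipolar cycloaddition of a nitrone to an alkyne.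

Now compare the two sides. The drawn product holds a new ring of five atoms. C1-C2 forms and O5-C7 forms, and these two new bonds close that ring. In the drawing, C1-N9 drops to a single bond, and C2-C7 goes from triple to double. The acetyl group stays on C1, the furan ring on C7 and the methyl group on N9. C1 has four different neighbours in the product: a hydrogen, the acetyl group, N9 and C2.

Conventions, for everything from here on. Here the level is B3LYP-D3(BJ)/def2-SVP in the gas phase, energies are told in electronic energy and a barrier is measured from the complex of the two partners, save where something else is named. Bond orders are Wiberg bond orders in the IAO basis and charges are IAO charges.

The pairs to watch are C1 with C2 and O5 with C7. 24% into the stretch of the path in which the bonds change, the electronic energy at B3LYP-D3(BJ)/def2-SVP in the gas phase stands at 14.3 kcal/mol above the complex of the two partners; C1-C2 is 2.32 Å long (bond order 0.18), O5-C7 is 2.36 Å long (0.14).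

Where does the transition state lie? The transition state lies at 40% of the stretch of the path in which the bonds change. How high does it stand? The calculation finds a barrier of 16.9 kcal/mol in electronic energy above the complex of the two partners at B3LYP-D3(BJ)/def2-SVP in the gas phase. Beside that stands a barrier of 18.7 kcal/mol in electronic energy above the complex of the two partners at ωB97M-V/def2-TZVP//B3LYP-D3(BJ)/def2-SVP in the gas phase.

Is this transition state early or late? Early or late is judged here by the bond orders: on average the two forming bonds have come 32% of their way at the transition state (early under 40%, late over 60%), which makes it early; the place on the way, in per cent of the stretch, is a second measure.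

Do C1-C2 and O5-C7 change together or one after the other? Along the path C1-C2 changes before O5-C7. Where does each of them reach the midpoint of its change? C1-C2 reaches half of its change at 46% of the stretch of the path in which the bonds change, and O5-C7 reaches half of its change at 62% of that stretch. Along the path the bonds change in one stage.

Then the same pairs again, C1 with C2 and O5 with C7, on the descent. 99% into the stretch of the path in which the bonds change, the electronic energy at B3LYP-D3(BJ)/def2-SVP in the gas phase stands at 25.8 kcal/mol below the complex of the two partners; C1-C2 is 1.54 Å long (bond order 0.96), O5-C7 is 1.46 Å long (0.96). At 99% of that stretch the path is not yet at its end: the energy there lies 11.7 kcal/mol above the minimum at the product end of the path. For the step as drawn, the calculation gives a reaction energy that comes to -37.5 kcal/mol in electronic energy between the minima at the two ends of the path at B3LYP-D3(BJ)/def2-SVP in the gas phase.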